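A: Look at the groups in `O=[C:8](O)[NH:5]/[N:4]=[CH:1]/O>>[H]/[N:5]=[N:4]/[CH:1](O)[C:8](=O)O`. On the left, C8 carries a carbonyl oxygen and a hydroxyl group and is bonded to N5. N5 also holds a hydrogen and is joined to N4, and N4 is double-bonded to C1, which bears a hydroxyl group and a hydrogen.

B: And on the right?

A: C8 now stands on C1. N5 keeps its hydrogen and is double-bonded to N4, and C1 still bears its hydroxyl group.

B: So which bonds must change?

A: C8-C1 forms and N5-C8 breaks. N5-N4 rises to a double bond, and C1-N4 drops to a single bond. The reacting atoms make a ring of four atoms at the transition state.

B: What would one expect from the structures alone?

A: The forecaster reasoned that the shift would be costly. It thought C8 would have to bridge N5 and C1 with poor overlap to both. It expected the carbonyl oxygen on C8 to take up some electron density, but it still expected a costly climb.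

B: And the sequence?

A: The forecaster reasoned that C8 must leave N5 before it could reach C1. It mistook N5-C8 for the weaker bond, though this amide-type bond is the stronger one, and so it expected that bond to break first and C8-C1 to form behind it.

B: Any intermediate on the way, and where should the transition state sit?

A: The forecaster expected no intermediate, only one continuous change through a single transition state. It judged the two ends roughly balanced, so the transition state should sit near the middle of the path.

B: Then on to the calculation. What are the terms?

A: The level is B3LYP-D3(BJ)/def2-SVP in the gas phase and the energies are given in electronic energy, unless something else is named; a barrier is counted from the minimum at the reactant end of the path. By bond order is meant the Wiberg bond order in the IAO basis, by charge the IAO charge.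

B: Where does the transition state lie?

A: The transition state comes at 44% of the stretch of the path in which the bonds change. The blind forecast that the transition state would be central holds: judged by how far the bond changes have come, the transition state is central.

B: What do the bonds at C8 look like there?

A: Looking at C8, at 44% of the stretch of the path in which the bonds change the electronic energy at B3LYP-D3(BJ)/def2-SVP in the gas phase is 77.1 kcal/mol above the minimum at the reactant end of the path, with C8-C1 at 1.90 Å (bond order 0.47), N5-C8 at 1.57 Å (0.76).

B: How high is that climb?

A: The calculation gives a barrier in electronic energy above the minimum at the reactant end of the path at B3LYP-D3(BJ)/def2-SVP in the gas phase that comes to 77.1 kcal/mol. Beside it stands a barrier in electronic energy above the minimum at the reactant end of the path at ωB97M-V/def2-TZVP//B3LYP-D3(BJ)/def2-SVP in the gas phase that comes to 72.9 kcal/mol. The blind forecast of 38.0 kcal/mol for the barrier in electronic energy above the minimum at the reactant end of the path at B3LYP-D3(BJ)/def2-SVP in the gas phase lies 39.1 kcal/mol under the calculated value.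

B: Do the two bonds change together or one after the other?

A: C8-C1 reaches half of its change at 44% of the stretch of the path in which the bonds change, and N5-C8 reaches half of its change at 55% of that stretch. For the sequence itself, the blind forecast that N5-C8 would change before C8-C1 along the path has the numbers leaning against it: they put C8-C1 ahead, though not by enough on every measure for a firm call. Regarding the course of the path as a whole, the forecast that the path would run in one stage holds: along the path the bonds change in one stage.

B: What about C8 near the close of the stretch?

A: With C8 again in view, at 99% of the stretch of the path in which the bonds change the electronic energy at B3LYP-D3(BJ)/def2-SVP in the gas phase is 39.0 kcal/mol above the minimum at the reactant end of the path, with C8-C1 at 1.60 Å (bond order 0.86), N5-C8 at 2.17 Å (0.08). The point at 99% of that stretch is not the path's end: its energy stands 11.7 kcal/mol above the minimum at the product end of the path. The step has a reaction energy in electronic energy between the minima at the two ends of the path at B3LYP-D3(BJ)/def2-SVP in the gas phase that comes to 27.3 kcal/mol. At this level the step runs further uphill than the forecaster expected when it judged the ends roughly balanced.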